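`C[N+:6](=[CH2:2])[N-:9]C(=O)C(F)(F)F.FC(F)[C:3]#[CH:5]`

Exam question: starting from the structures alone, follow this step along its path and state where its transition state lies and how high it stands.

Two bonds have to be made, C2-C3 and N9-C5, and as drawn no bond has to be broken. C2-N6 drops to a single bond, and C3-C5 drops from a triple to a double bond. The reaction as drawn is `C[N+:6](=[CH2:2])[N-:9]C(=O)C(F)(F)F.FC(F)[C:3]#[CH:5]>>C[N:6]1[CH2:2][C:3](C(F)F)=[CH:5][N:9]1C(=O)C(F)(F)F`.

In the first partner, `C[N+:6](=[CH2:2])[N-:9]C(=O)C(F)(F)F`, C2 is a methylene end joined by a double bond to N6. N6 carries a methyl group and a formal positive charge, and it is bonded to N9. N9 carries a formal negative charge and the trifluoroacetyl group. In the second partner, `FC(F)[C:3]#[CH:5]`, C3 and C5 share a triple bond; C3 bears the difluoromethyl group and C5 bears a hydrogen. The new bonds join C2 to C3 and N9 to C5, so the methylene end comes to stand beside the carbon with the difluoromethyl group, and the nitrogen with the trifluoroacetyl group beside the terminal carbon. The product `C[N:6]1[CH2:2][C:3](C(F)F)=[CH:5][N:9]1C(=O)C(F)(F)F` holds a five-membered ring and carries no formal charge. Around that ring the atoms run N6, C2, C3, C5, N9, and the double bond lies between C3 and C5.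

The step drawn here, read from left to right, is a 1,3-dipolar cycloaddition of an azomethine imine to an alkyne.

Now the path. In what comes, energies are given in electronic energy at B3LYP-D3(BJ)/def2-SVP in the gas phase and a barrier is counted from the complex of the two partners, unless something else is named. Bond orders are Wiberg bond orders in the IAO basis.

The pairs to watch are C2 with C3 and N9 with C5. 2% of the way along the stretch of the path in which the bonds change, the electronic energy at B3LYP-D3(BJ)/def2-SVP in the gas phase lies 4.1 kcal/mol above the complex of the two partners; C2-C3 measures 2.70 Å (bond order 0.06), N9-C5 measures 2.55 Å (0.08).

Where does the transition state lie? The transition state is reached at 34% of the stretch of the path in which the bonds change.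

How high is it? The calculation gives a barrier of 8.8 kcal/mol above the complex of the two partners, in electronic energy at B3LYP-D3(BJ)/def2-SVP in the gas phase, and beside it stands a barrier of 11.8 kcal/mol above the complex of the two partners, in electronic energy at ωB97M-V/def2-TZVP//B3LYP-D3(BJ)/def2-SVP in the gas phase.

How far have C2-C3 and N9-C5 changed at the transition state? At the transition state the two forming bonds stand, on average, at 25% of their change in bond order; under 40% counts as early and over 60% as late, so it is early; the per cent of the stretch measures something else, the place on the way.

The path runs in one stage.

Which distances do C2-C3 and N9-C5 reach beyond the transition state? 74% of the way along the stretch of the path in which the bonds change, the electronic energy at B3LYP-D3(BJ)/def2-SVP in the gas phase lies 16.2 kcal/mol below the complex of the two partners; C2-C3 measures 1.62 Å (bond order 0.88), N9-C5 measures 1.89 Å (0.72).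

The path goes on beyond the point at 74% of that stretch: the energy there is still 42.5 kcal/mol above the minimum at the product end of the path.

The step has a reaction energy that comes to -58.7 kcal/mol between the minima at the two ends of the path, in electronic energy at B3LYP-D3(BJ)/def2-SVP in the gas phase.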